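In `CN1C[NH:6][C:4]1(C)[N:5]=[C:1]=O>>CN1C[NH:6][C:1](=O)[N:5]=[C:4]1C`, the bond to be made is N6-C1 and the bond to be broken is N6-C4. A carbon-nitrogen bond forms, a carbon-nitrogen bond breaks, a carbon-nitrogen single bond becomes a double bond and a carbon-nitrogen double bond becomes a single bond: this step and the other members of its class, steps that start from one molecule, taken from a public data set and computed anew, share this pattern of bonds. The class takes in which changing bonds share an atom and leaves out all else in a structure; in size the members go up to 10 non-hydrogen atoms.

What does the starting molecule hold? Its ring has four atoms: C4, N6, a methylene carbon and a nitrogen that bears a methyl group. N6 carries one hydrogen. C4 is bonded to both ring nitrogens, to a second methyl group and to N5, which stands outside the ring.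

What hangs on N5? It is double-bonded to C1, and C1 is double-bonded to an oxygen atom. This is an isocyanate group, with C1 at its centre and bonded to two atoms.

Which atoms take part at the saddle point? There the reacting atoms N6, C4, N5 and C1 form a ring of four atoms.

What is new in the product? Its ring has six atoms, and N5 and C1 are now members of it. C1-N5 drops to a single bond and C4-N5 rises to a double bond. C1 is now a ring carbonyl carbon that bears N6, and C4 now bears no bond to N6.

On geometries from B3LYP-D3(BJ)/def2-SVP throughout: electronic energies in the gas phase, with barriers from the minimum at the reactant end of the path.

This step's barrier is 36.0 kcal/mol at M06-2X/def2-TZVP and 34.1 kcal/mol at ωB97M-V/def2-TZVP: it moves by -1.9 kcal/mol. Over 116 steps of the class, computed alike, that change has a median of -1.6 kcal/mol; its middle eight tenths run from -2.4 kcal/mol to -0.6 kcal/mol: this step lies inside that span. The barrier at ωB97M-V/def2-TZVP of a next step computed alike is estimated by its barrier at M06-2X/def2-TZVP with the class's median added, give or take 1.0 kcal/mol: of the steps counted, eight of ten or more bear that out. If nothing is added, this step's barrier at M06-2X/def2-TZVP is 1.9 kcal/mol off the one at ωB97M-V/def2-TZVP; with the median added the sum reads 34.4 kcal/mol and misses by 0.3 kcal/mol: within the allowance. This step belongs to the 116 steps counted.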